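On the alkene `CO[C:1](C)=[CH2:6]`, C1 carries a methoxy group and a methyl group, while its neighbour C6 is a methylene end with hydrogens alone. In the carbonyl oxide `[CH2:2]=[O+:3][O-:5]`, C2 is likewise a methylene end, O3 in the middle bears the formal positive charge, and the terminal O5 bears the formal negative charge. The whole change as drawn is `[CH2:2]=[O+:3][O-:5].CO[C:1](C)=[CH2:6]>>CO[C@@:1]1(C)[CH2:2][O:3][O:5][CH2:6]1`. As drawn, from left to right, this step is a 1,3-dipolar cycloaddition of a carbonyl oxide to an alkene.

Two bonds form: C2-C1 joins the carbon end of the dipole to the substituted alkene carbon, and O5-C6 joins the terminal oxygen to the methylene end of the alkene. C2-O3 drops to a single bond, and C1-C6 drops to a single bond. O3 and O5 stay joined to each other, and the formal charges on them are gone in the drawn product `CO[C:1]1(C)[CH2:2][O:3][O:5][CH2:6]1`. That product is a five-membered ring with two adjacent oxygen atoms. C2, O3 and O5 come from the carbonyl oxide, and C1 and C6 from the alkene. The methoxy and methyl groups remain on C1, which now stands between C2 and C6 in the ring.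

Energies and bond orders lie beyond the drawing and come from the calculation. Throughout, energies are given in electronic energy at B3LYP-D3(BJ)/def2-SVP in the gas phase, unless something else is named, and a barrier is counted from the complex of the two partners. Likewise, the bond orders are of Wiberg's kind, in the IAO basis and the charges are IAO charges.

The atoms to watch along the path are C2, C1, O5 and C6: at 3% of the stretch of the path in which the bonds change the electronic energy at B3LYP-D3(BJ)/def2-SVP in the gas phase is 5.1 kcal/mol above the complex of the two partners, with C2-C1 at 2.66 Å (bond order 0.07), O5-C6 at 2.70 Å (0.06). Where on this stretch does the transition state lie? The transition state lies at 37% of the stretch of the path in which the bonds change. And what do C2-C1 and O5-C6 look like at that point? At 37% of the stretch of the path in which the bonds change the electronic energy at B3LYP-D3(BJ)/def2-SVP in the gas phase is 8.7 kcal/mol above the complex of the two partners, with C2-C1 at 2.25 Å (bond order 0.29), O5-C6 at 2.33 Å (0.25). By the bond orders, is that transition state early or late? The two forming bonds have made 27% of their change in bond order at the transition state, on average: by that measure (under 40% early, over 60% late) it is early; where it lies on the way, in per cent of the stretch, is another measure. Along the path the bonds change in one stage.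

How high is the barrier? The climb comes out as an 8.7 kcal/mol barrier in electronic energy above the complex of the two partners at B3LYP-D3(BJ)/def2-SVP in the gas phase. Beside it stands a 10.2 kcal/mol barrier in electronic energy above the complex of the two partners at ωB97M-V/def2-TZVP//B3LYP-D3(BJ)/def2-SVP in the gas phase.

Past the saddle point, C2-C1 and O5-C6 are again the bonds to read: at 98% of the stretch of the path in which the bonds change the electronic energy at B3LYP-D3(BJ)/def2-SVP in the gas phase is 37.4 kcal/mol below the complex of the two partners, with C2-C1 at 1.58 Å (bond order 0.92), O5-C6 at 1.62 Å (0.88). The point at 98% of that stretch is not the path's end: its energy stands 12.5 kcal/mol above the minimum at the product end of the path. The calculation gives a reaction energy in electronic energy between the minima at the two ends of the path at B3LYP-D3(BJ)/def2-SVP in the gas phase that comes to -49.9 kcal/mol.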